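`C[C:3]1=[N:5][C:2](=O)[NH:1]C1`

A methyl group sits on C3 and a carbonyl oxygen on C2 in the step drawn as `C[C:3]1=[N:5][C:2](=O)[NH:1]C1>>C[C:3]1([N:5]=[C:2]=O)C[NH:1]1`. In this step, as in every member of its class, a carbon-nitrogen bond forms, a carbon-nitrogen bond breaks, a carbon-nitrogen single bond becomes a double bond and a carbon-nitrogen double bond becomes a single bond; the members are steps that start from one molecule, all from a public data set and recomputed here. Membership goes by the changing bonds and by which of them share an atom, not by what else the molecule bears; the largest member has 10 non-hydrogen atoms.

What is the reactant? It is a five-membered ring of C3, N5, C2, N1 and a methylene carbon. C3 carries the methyl group and a double bond to N5. N5 links C3 to the carbonyl carbon C2, and C2 links on to N1, which bears one hydrogen. The methylene carbon joins N1 back to C3.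

Which bonds change, and between which atoms? N1-C3 forms, across the ring. N1-C2 breaks. C3-N5 drops to a single bond. C2-N5 rises to a double bond. At the saddle point the reacting atoms N1, C2, N5 and C3 form a ring of four atoms.

What is new in the product? N1 now stands in a three-membered ring with C3 and the methylene carbon, and bears its hydrogen. C3 bears the methyl group and, outside that ring, N5. N5 and C2 belong to an isocyanate group, with C2 doubly bonded to both N5 and the oxygen.

Both barriers count from the minimum at the reactant end of the path, at B3LYP-D3(BJ)/def2-SVP in the gas phase, with geometries and harmonic frequencies of that level; in this class one molecule passes through the saddle point. Vibrations keep half a quantum each even at absolute zero: the zero-point energy; its change on the way to the saddle point goes into the barrier. This step's barrier goes from 69.0 kcal/mol in electronic energy to 67.0 kcal/mol with zero-point energy: by -2.0 kcal/mol. Among 99 steps of this class the correction runs from -2.5 kcal/mol to -0.8 kcal/mol in four cases of five, with -1.6 kcal/mol as its median; the step told here lies inside that range. The rule to carry over: electronic barrier less 1.6 kcal/mol gives the barrier with zero-point energy, within 0.9 kcal/mol for at least four in five counted steps. On this step the rule predicts 67.4 kcal/mol, the calculation finds 67.0 kcal/mol, 0.4 kcal/mol away, inside the margin.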